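The forecaster could see the structures, the bonds that change, the level and the medium. It could see no number from the calculation: no energy, no length, no bond order.

The step as drawn is `CC[C:2](=O)[N:6](C)/[CH:3]=[N:4]/c1cc(F)cc(F)c1>>CC[C:2](=O)[N:4](c1cc(F)cc(F)c1)/[CH:3]=[N:6]/C`. On the left, the propanoyl group sits on N6, which also carries a methyl group. N6 is joined to C3, and C3 is joined by a double bond to N4, which carries a ring with two fluorines. On the right, the propanoyl carbon C2 sits on N4, and the double bond stands between C3 and N6. C2-N4 forms and C2-N6 breaks. In the same step C3-N4 drops to a single bond and N6-C3 rises to a double bond.

The step drawn here, read from left to right, is a 1,3-shift of an acyl group between the two nitrogens of an amidine.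

How hard should this shift be? The forecaster reasoned that the lone pair of N4 would be held back by the difluorophenyl ring and its two fluorines. It thought the attack on C2 would be sluggish for that reason. The forecaster argued that the methylated N6 would be a poor leaving group, with a strongly held bond to C2. Both effects should push the barrier up. The forecaster concluded with one figure for the barrier from these effects.

How long should the two partial bonds at C2 be? The forecaster pictured C2 partly bonded to both nitrogens at the saddle point. It reasoned that the bond to the weaker nucleophile N4 would need to be fairly advanced before N6 let go. The two contacts should therefore be of comparable length, and the forecaster assumed a single value for both.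

Where on the path should the saddle point lie? The product should be slightly uphill, with the acyl group on a less basic nitrogen. The forecaster reasoned that this would keep the transition state from being early. It concluded that the saddle point would be central.

The geometry comes next, beginning with the bond that forms. The path closes with C2-N4 at 1.42 Å at the product end of the path, and the optimised structure between the two ends has C2-N4 at 1.77 Å at the transition state. The forecast of 1.95 Å for C2-N4 came out 0.18 Å too long.

The other contact at C2 is the bond that breaks. The path opens with C2-N6 at 1.42 Å at the reactant end of the path, and the saddle point has C2-N6 at 1.80 Å at the transition state. The forecast of 1.95 Å for C2-N6 came out 0.15 Å too long, which counts as a hit.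

What do the electrons say about the same structure? Bond orders are Wiberg bond orders in the IAO basis and charges are IAO charges, at B3LYP-D3(BJ)/def2-SVP. The two contacts at C2 carry a C2-N4 bond order of 0.53 at the transition state and a C2-N6 bond order of 0.51. Within the amidine, the calculation has an N6-C3 bond order of 1.53 and a C3-N4 bond order of 1.36.

That leaves the position of the saddle point on the path. C2-N4 stands at 50% of its change in bond order, and C2-N6 stands at 53% of its change in bond order. The two forming and breaking bonds have made 51% of their change in bond order on average. The blind forecast that the transition state would be central holds: the saddle point is central.

Where does the charge sit along the way? The path opens with -0.32 e on N4 at the reactant end of the path and reaches -0.23 e on N4 at the transition state. The other nitrogen shows -0.15 e on N6 at the reactant end of the path and then -0.22 e on N6 at the transition state. The acyl carbon shows 0.43 e on C2 at the reactant end of the path and then 0.45 e on C2 at the transition state.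

How high is the climb to this structure? Unless something else is named, an energy here is an electronic energy at ωB97M-V/def2-TZVP on geometries from B3LYP-D3(BJ)/def2-SVP in the gas phase and a barrier is counted from the minimum at the reactant end of the path. The calculation gives a barrier of 37.1 kcal/mol at ωB97M-V/def2-TZVP//B3LYP-D3(BJ)/def2-SVP in the gas phase, in electronic energy, above the minimum at the reactant end of the path. The blind forecast of 30.0 kcal/mol for the barrier in electronic energy above the minimum at the reactant end of the path at ωB97M-V/def2-TZVP//B3LYP-D3(BJ)/def2-SVP in the gas phase came out 7.1 kcal/mol too low.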